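`C[C@H:3]1[CH:2]=[C:5](C2CC2)[CH2:4][C:9]1=[O:7]>>C/[CH:3]=[CH:2]/[C:5](C1CC1)=[CH2:4].[C-:9]#[O+:7]`

`C[C@H:3]1[CH:2]=[C:5](C=O)[CH2:4][C:9]1=[O:7]>>C/[CH:3]=[CH:2]/[C:5](C=O)=[CH2:4].[C-:9]#[O+:7]`

As drawn, from left to right, either reaction is a cheletropic loss of carbon monoxide from a cyclic ketone to a diene.

The single change between the two structures is the group on C5: a cyclopropyl group in the cyclopropyl member, a formyl group in the formyl member. The ring and its methyl group are common to both reactants. Each reactant is a five-membered ring of C3, C2, C5, C4 and C9. C9 is the ketone carbon, double-bonded to O7. C3 is a stereocentre that bears the methyl group, C2 carries one hydrogen and is double-bonded to C5, and C4 is a methylene carbon. In both reactions the two ring bonds to the ketone carbon, C3-C9 and C4-C9, break, and no bond forms between atoms that were unbonded. C3-C2 rises to a double bond, C5-C4 rises to a double bond, C9-O7 rises to a triple bond, and C2-C5 drops to a single bond. C9 and O7 leave as carbon monoxide. The varied group stands on C5, an atom of neither breaking bond: C5 sits next to C4, one end of C4-C9, and is itself an end of C2-C5 and C5-C4. The other product is an open-chain diene with a methyl group on C3, the varied group on C5 and a methylene end at C4.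

All barriers here are electronic energies in the gas phase; a gap is called only where it is larger than 1.0 kcal/mol; either member's barrier starts from the reactant at its lowest located minimum; no structure is optimised anew for either level: the geometries are those of B3LYP-D3(BJ)/def2-SVP.

The barriers at B3LYP/def2-SVP are 53.5 kcal/mol for the cyclopropyl member and 49.8 kcal/mol for the formyl member; the gap is 3.7 kcal/mol, and the lower barrier is the formyl member's.

At B3LYP-D3(BJ)/def2-SVP the barrier is 52.8 kcal/mol for the cyclopropyl member and 49.6 kcal/mol for the formyl member, a gap of 3.2 kcal/mol with the formyl member as the lower.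

Going from B3LYP/def2-SVP to B3LYP-D3(BJ)/def2-SVP, the barrier of the cyclopropyl member moves by -0.7 kcal/mol, that of the formyl member by -0.2 kcal/mol; taken as the formyl member's barrier less the cyclopropyl member's, the gap is -3.7 kcal/mol at B3LYP/def2-SVP and -3.2 kcal/mol at B3LYP-D3(BJ)/def2-SVP, a move of 0.5 kcal/mol.

For the 320 pairs counted in this class, which 264 reactions make up, by size, the median move is 1.0 kcal/mol for a barrier and 0.3 kcal/mol for a gap, and eight gaps of ten move by 0.6 kcal/mol or less; 129 of the pairs have a gap that is called at B3LYP/def2-SVP: at B3LYP-D3(BJ)/def2-SVP the order is kept in 110 of these, turned round in none and too close to call in 19; the count takes in this pair too.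

With a further pair of the class in view, the gap at B3LYP/def2-SVP carries over to B3LYP-D3(BJ)/def2-SVP as it is, within 0.6 kcal/mol in eight cases of ten; a barrier by itself moves by 1.0 kcal/mol in the median, at least twice as far as a gap (0.3 kcal/mol); the 0.6 kcal/mol comes from the spread of the gaps' moves and says nothing of the error of either level.

The gap of this pair moves by 0.5 kcal/mol, which lies within the 0.6 kcal/mol that covers eight cases of ten; the formyl member has the lower barrier at B3LYP/def2-SVP and at B3LYP-D3(BJ)/def2-SVP alike: the order holds.

How often such an estimate holds was counted on some computed cases of the class; for further cases it may hold less often.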